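Look at the two molecules as drawn before you think about any energy. The imine `[H]/[N:2]=[CH:6]\C` has a nitrogen, N2, that bears one hydrogen, and a carbon, C6, that bears a methyl group and the hydrogen H6. Its partner `[N:8]#[C:7]N` has an amino group on C7, and C7 is tied by a triple bond to the terminal nitrogen N8. Now compare with the product `[H]/[N:8]=[C:7](N)\[NH+:2]=[C-:6]\C`. What has to happen? N2-C7 forms, H6-N8 forms, and C6-H6 breaks. The hydrogen on N2 stays where it is. The product is drawn with a positive formal charge on N2 and a negative one on C6. At the transition state the reacting atoms C6, N2, C7, N8 and H6 make a ring of five atoms.

What would you say from the structures alone? A forecaster who saw no number reasoned like this. The forecaster thought that the link between N2 and C7 would be the softer part of the problem. It reasoned that N8 would become basic only once N2 had begun to bond to C7. The forecaster judged that taking H6 from C6 would be the difficult part, since nothing beyond the imine itself was thought to acidify that hydrogen. The forecaster therefore expected N2-C7 to change before C6-H6, in a path of two stages hidden under a single saddle point, addition and then hydrogen shift. The product should be high in energy, the forecaster argued, so the barrier should be large and the transition state late.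

Now walk the path with me. Two conventions come in here. For the energies, barriers are counted from the complex of the two partners; unless something else is named they are given in electronic energy, in the gas phase, at B3LYP-D3(BJ)/def2-SVP. For the bonds, the bond orders are of Wiberg's kind, in the IAO basis and the charges are IAO charges.

Where do the atoms of the ring stand near the reactant end? Keep your eye on the two distances to the cyanamide atoms and on the bond that carries H6: at 26% of the stretch of the path in which the bonds change the electronic energy at B3LYP-D3(BJ)/def2-SVP in the gas phase is 23.3 kcal/mol above the complex of the two partners, with H6-N8 at 1.98 Å (bond order 0.05), N2-C7 at 2.01 Å (0.21), C6-H6 at 1.11 Å (0.86).

Next, ask where the top is. In the calculation the transition state comes at 62% of the stretch of the path in which the bonds change. The climb to it comes out as a barrier in electronic energy above the complex of the two partners at B3LYP-D3(BJ)/def2-SVP in the gas phase that comes to 43.9 kcal/mol. A second level on the same geometry gives a barrier in electronic energy above the complex of the two partners at ωB97M-V/def2-TZVP//B3LYP-D3(BJ)/def2-SVP in the gas phase that comes to 46.6 kcal/mol. On the height, the blind forecast of 46.0 kcal/mol for the barrier in electronic energy above the complex of the two partners at B3LYP-D3(BJ)/def2-SVP in the gas phase came out 2.1 kcal/mol too high.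

Beyond the top, look at the same three bonds again, and above all at where H6 now sits: at 74% of the stretch of the path in which the bonds change the electronic energy at B3LYP-D3(BJ)/def2-SVP in the gas phase is 36.8 kcal/mol above the complex of the two partners, with H6-N8 at 1.08 Å (bond order 0.71), N2-C7 at 1.63 Å (0.76), C6-H6 at 1.74 Å (0.19).

How do the two bonds to H6 behave relative to each other? The computed bond orders say that along the path C6-H6 and H6-N8 change together. And the bond from N2 to C7 against the bond that lets H6 go? Here the blind forecast that N2-C7 would change before C6-H6 along the path has the numbers leaning its way: the bond orders put N2-C7 ahead near the reactant end, though the two changes are about level beyond the top, and the lead is not wide enough on every measure for a firm call.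

What about the number of phases? The forecast that the path would run in two stages does not hold: along the path the bonds change in one stage.

That leaves the character of the saddle point, where the forecast that the transition state would be late does not hold: judged by how far the bond changes have come, the transition state is central.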